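The bonds to be made in `COC(=O)[c:6]1nc[cH:4][n:2][n:5]1.c1ccc([C:7]#[CH:9])nc1>>COC(=O)[c:6]1nc[cH:4][c:7](-c2ccccn2)[cH:9]1.[N:2]#[N:5]` are C6-C9 and C4-C7, and the bonds to be broken are C6-N5 and N2-C4.

The step drawn here, read from left to right, is a Diels-Alder reaction of a triazine or pyridazine with an alkyne in which dinitrogen leaves in the same kinetic step.

From the saddle point the path followed at this level leads down to the aromatic ring and dinitrogen and passes the bicyclic adduct's geometry without stopping at a minimum.

What does the first molecule bring to these bonds? It is `COC(=O)[c:6]1nc[cH:4][n:2][n:5]1`, a six-membered ring of three nitrogens and three carbons. C6 is bonded to N5 and to an unlabelled ring nitrogen; N5 is bonded to N2, and N2 to C4. An unlabelled ring carbon joins C4 to the unlabelled nitrogen. C6 carries the methyl ester group, and C4 carries a hydrogen.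

What does the second molecule bring? It is `c1ccc([C:7]#[CH:9])nc1`, an alkyne with C7 and C9 at its two ends. C7 carries a pyridine ring, attached through the ring carbon next to the pyridine nitrogen. C9 carries a hydrogen.

Which end of the alkyne meets which ring carbon? C9 is bonded to C6 in the product, and C7 is bonded to C4.

What do the atoms form at the end of the step? The new ring is that of `COC(=O)[c:6]1nc[cH:4][c:7](-c2ccccn2)[cH:9]1`, with six members: C6, C9, C7, C4, the unlabelled carbon and the unlabelled nitrogen. C9-C7, drawn as a triple bond in the alkyne, is an aromatic ring bond here. C9 stands between the ester-bearing C6 and the pyridine-bearing C7. N5 and N2 leave the ring as `[N:2]#[N:5]`, joined by a triple bond.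

Every barrier is taken from the separated molecules; the geometries are those optimised in the gas phase, and a solvent model enters by single-point energies on them; all barriers rest on electronic energies from B3LYP-D3(BJ)/def2-SVP.

This step has a barrier of 20.1 kcal/mol in a conductor-like polarizable continuum model of acetonitrile and one of 21.1 kcal/mol in the SMD (solvation model based on density) continuum model of acetonitrile; the shift with the change of model is +1.0 kcal/mol.

With 208 steps of this class counted, the barrier shifts by a median of +0.9 kcal/mol, in eight of ten steps by +0.4 kcal/mol to +1.4 kcal/mol; this step belongs to those counted and lies within that span.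

When a further step of the class is taken up, add 0.9 kcal/mol to the value in the conductor-like model of acetonitrile, and the result estimates that step's barrier in the SMD model of acetonitrile; that estimate has a margin of 0.5 kcal/mol (so far does the span reach from its median); such a margin leaves each model's own error aside; with 0.5 kcal/mol of margin on 0.9 kcal/mol, eight cases of ten share the sign of the shift, while its size runs from +0.4 kcal/mol to +1.4 kcal/mol.

Worked through for this step, 20.1 kcal/mol plus 0.9 kcal/mol equals 21.0 kcal/mol, beside 21.1 kcal/mol computed in the SMD model of acetonitrile; the gap, 0.1 kcal/mol, lies inside the margin; had nothing been added, 1.0 kcal/mol would lie between the two.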